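`CC(C)[C:3]1=[CH:1]CCC[C@H:8]1[N:6]=[N+:2]=[N-:4]`

Two bonds are at issue in this case: N4-C1 has to form and N6-C8 has to break, in the step `CC(C)[C:3]1=[CH:1]CCC[C@H:8]1[N:6]=[N+:2]=[N-:4]>>CC(C)[C:3]1=[CH:8]CCC[C@@H:1]1[N:4]=[N+:2]=[N-:6]`. The step drawn here, read from left to right, is a [3,3]-sigmatropic shift of an allylic azide (Winstein rearrangement). The two sides of this step are mirror images of one molecule, which a drawing without stereo marks does not show: the step is degenerate.

The left-hand structure is a six-membered carbon ring with two substituents on neighbouring atoms. C8 carries the azide group through N6, with N2 in the middle of the chain and N4 at its free end. C3, the ring neighbour of C8, carries the isopropyl group and is joined to C1 by the drawn ring double bond. Three methylene groups link C1 and C8 along the remainder of the ring and take no part in any drawn change. C1 and C8 each carry one hydrogen on both sides of the step. The right-hand structure has the same ring and the isopropyl group on C3, but the azide group sits on C1, bound through N4, with N6 at the free end. C8-C3 rises to a double bond and C3-C1 drops to a single bond. Every drawn change lies within one chain of six atoms, running C1, C3, C8, N6, N2, N4.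

What the drawing leaves open is how the two changes are spaced along the path, where the transition state lies and how high it stands. Two conventions apply to what comes next. Energies are given in electronic energy at B3LYP-D3(BJ)/def2-SVP in the gas phase, unless something else is named, and a barrier is counted from the minimum at the reactant end of the path. The bond orders are of Wiberg's kind, in the IAO basis.

The distances to watch are N4-C1 and N6-C8. At 3% of the stretch of the path in which the bonds change the electronic energy at B3LYP-D3(BJ)/def2-SVP in the gas phase is 8.4 kcal/mol above the minimum at the reactant end of the path, with N4-C1 at 2.70 Å (bond order 0.03), N6-C8 at 1.56 Å (0.84).

Do N4-C1 and N6-C8 change together, or one after the other? Along the path N6-C8 changes before N4-C1. N6-C8 is half changed at 36% of the stretch of the path in which the bonds change, and N4-C1 is half changed at 64% of that stretch.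

Where on the path does the transition state lie? The transition state comes at 51% of that stretch. The two forming and breaking bonds have made 51% of their change in bond order at the transition state, on average: by that measure (under 40% early, over 60% late) it is central; where it lies on the way, in per cent of the stretch, is another measure. Of the two bonds, N6-C8 is further along than N4-C1 at the transition state.

How high does the path climb to reach it? The calculation gives a barrier of 23.8 kcal/mol in electronic energy above the minimum at the reactant end of the path at B3LYP-D3(BJ)/def2-SVP in the gas phase. Beside it stands a barrier of 26.6 kcal/mol in electronic energy above the minimum at the reactant end of the path at ωB97M-V/def2-TZVP//B3LYP-D3(BJ)/def2-SVP in the gas phase. The path has a single stage.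

Beyond the transition state, the atoms to look at are N4 and C1 on one side and N6 and C8 on the other. At 100% of the stretch of the path in which the bonds change the electronic energy at B3LYP-D3(BJ)/def2-SVP in the gas phase is 8.7 kcal/mol above the minimum at the reactant end of the path, with N4-C1 at 1.55 Å (bond order 0.85), N6-C8 at 2.75 Å (0.03). At 100% of that stretch the path is not yet at its end: the energy there lies 8.2 kcal/mol above the minimum at the product end of the path. For the step as drawn, the calculation finds a reaction energy of 0.5 kcal/mol in electronic energy between the minima at the two ends of the path at B3LYP-D3(BJ)/def2-SVP in the gas phase.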